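`COC(=O)[C:4]1=[C:6](c2ccc([N+](=O)[O-])cc2)[O:5][C:8](=[O:9])[C:3]1=[O:1]`

Student: I keep seeing several different numbers quoted as the barrier of one and the same saddle point. Which of them is the barrier?

Tutor: Let us start from the molecule and come to the numbers step by step. The reactant is a five-membered ring of four carbons and one oxygen. C4 carries the methyl ester group, and C6 carries a phenyl ring with a nitro group on it. C4 and C6 are joined by the double bond of the ring. O5 links C6 to C8, and C8 bears the carbonyl oxygen O9. The neighbour of C8 on the other side is C3, which bears the carbonyl oxygen O1 and is bonded to C4, so the ring is closed. Here is the change as drawn: `COC(=O)[C:4]1=[C:6](c2ccc([N+](=O)[O-])cc2)[O:5][C:8](=[O:9])[C:3]1=[O:1]>>COC(=O)[C:4]([C:6](c1ccc([N+](=O)[O-])cc1)=[O:5])=[C:3]=[O:1].[C-:8]#[O+:9]`. As drawn, from left to right, this step is a loss of carbon monoxide from a furan-2,3-dione to an alpha-oxoketene.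

Set the two sides against each other. O5-C8 breaks and C8-C3 breaks, and this releases C8 and O9 as carbon monoxide. What stays behind is an open chain. O5-C6 rises to a double bond, C4-C6 drops to a single bond, and C3-C4 rises to a double bond, while in the departing carbon monoxide C8-O9 rises to a triple bond. So C6 ends up as a ketone carbon bearing the aryl ring, and C4 still carries the ester group.

Now your question divides into parts. How high is the saddle point between these two ends? From which starting point is that height counted? And how far does the figure move if the structures stay as they are and the energy method changes?

For all that comes next, the level is ωB97M-V/def2-TZVP//B3LYP-D3(BJ)/def2-SVP in the gas phase and the energies are given in electronic energy, unless something else is named; a barrier is counted from the reactant at its lowest located minimum. The step faces a barrier in electronic energy above the reactant at its lowest located minimum at ωB97M-V/def2-TZVP//B3LYP-D3(BJ)/def2-SVP in the gas phase that comes to 26.6 kcal/mol.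

Now the starting point. The path of this step begins in a minimum of its own at the reactant end. From there the calculation places a barrier in electronic energy above the minimum at the reactant end of the path at ωB97M-V/def2-TZVP//B3LYP-D3(BJ)/def2-SVP in the gas phase that comes to 26.5 kcal/mol. Both figures belong to the same saddle point.

Next, keep the geometries and let the energy method vary. Keeping the structures of the saddle point and of the minima on both sides as B3LYP-D3(BJ)/def2-SVP gave them, the barrier in electronic energy above the reactant at its lowest located minimum in the gas phase is 29.4 kcal/mol at B3LYP-D3(BJ)/def2-SVP, 28.6 kcal/mol at B3LYP/6-31G(d), 33.5 kcal/mol at ωB97X-D/def2-SVP, 29.2 kcal/mol at ωB97X-D/def2-TZVP and 26.6 kcal/mol at ωB97M-V/def2-TZVP. The method that produced the geometries then serves as the reference for each shift. Taking them one at a time, set against B3LYP-D3(BJ)/def2-SVP, B3LYP/6-31G(d)//B3LYP-D3(BJ)/def2-SVP moves the barrier, counted from the reactant at its lowest located minimum, by 0.8 kcal/mol, which counts as about the same, both in electronic energy in the gas phase. Next in the row, set against B3LYP-D3(BJ)/def2-SVP, ωB97X-D/def2-SVP//B3LYP-D3(BJ)/def2-SVP raises the barrier, counted from the reactant at its lowest located minimum, by 4.1 kcal/mol, both in electronic energy in the gas phase. And then, set against B3LYP-D3(BJ)/def2-SVP, ωB97X-D/def2-TZVP//B3LYP-D3(BJ)/def2-SVP moves the barrier, counted from the reactant at its lowest located minimum, by 0.2 kcal/mol, which counts as about the same, both in electronic energy in the gas phase.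

Where does the step lead? The step has an 8.0 kcal/mol reaction energy in electronic energy between the minima at the two ends of the path at ωB97M-V/def2-TZVP//B3LYP-D3(BJ)/def2-SVP in the gas phase. The step also has a 17.0 kcal/mol reaction energy in electronic energy between the minima at the two ends of the path at B3LYP-D3(BJ)/def2-SVP in the gas phase.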